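`N#CC[C:6]#[N+:9][S-:5].C/[N:8]=[CH:4]/CC(F)(F)F>>C[N:8]1[C:6](CC#N)=[N:9][S:5][C@H:4]1CC(F)(F)F`

`N#CC[C:6]#[N+:9][S-:5].C/[N:8]=[CH:4]/CC(F)F>>C[N:8]1[C:6](CC#N)=[N:9][S:5][C@H:4]1CC(F)F`

Taken from left to right as drawn, the one reaction is a 1,3-dipolar cycloaddition of a nitrile sulfide to an imine and so is the other.

Both reactions have the same left-hand partner, the nitrile sulfide `N#CC[C:6]#[N+:9][S-:5]`, in which C6 carries a cyanomethyl group and is triply bonded to N9, with S5 attached to N9. Beside it on the left-hand side of the trifluoromethyl member stands the imine `C/[N:8]=[CH:4]/CC(F)(F)F`, and on that of the difluoromethyl member the imine `C/[N:8]=[CH:4]/CC(F)F`; in each, N8 bears a methyl group and is doubly bonded to C4. The right-hand side of each reaction is one molecule with a five-membered ring, `C[N:8]1[C:6](CC#N)=[N:9][S:5][C@H:4]1CC(F)(F)F` for the trifluoromethyl member and `C[N:8]1[C:6](CC#N)=[N:9][S:5][C@H:4]1CC(F)F` for the difluoromethyl member. In both reactions the ring closes through two new bonds, C6-N8 and S5-C4. C6-N9 is a triple bond on the left-hand side and a double bond on the right, N8-C4 drops to a single bond, and the formal charges drawn on N9 and S5 are gone. The one group changed is the trifluoromethyl group, which stands as a difluoromethyl group in the other member. On both sides of each reaction a methylene carbon stands between this group and C4, an atom whose bonds change.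

Lower means further towards the negative; at 1.0 kcal/mol or less apart, two reaction energies are too close to call; what is compared throughout is the electronic reaction energy at B3LYP-D3(BJ)/def2-SVP; for both members the reaction energy is taken between the separate, relaxed molecules of the two sides, right-hand side less left-hand side; the same structures, those optimised in the gas phase, are used in both media.

In the gas phase the trifluoromethyl member shows a reaction energy of -48.0 kcal/mol, the difluoromethyl member one of -50.9 kcal/mol; the two differ by 2.9 kcal/mol, with the difluoromethyl member the lower.

The reaction energies in a conductor-like polarizable continuum model of acetonitrile are -45.3 kcal/mol (the trifluoromethyl member) and -47.1 kcal/mol (the difluoromethyl member): the difluoromethyl member is lower in reaction energy by 1.8 kcal/mol.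

The difference, the difluoromethyl member's reaction energy less the trifluoromethyl member's, is itself a reaction energy: that of a formal exchange, the difluoromethyl member's reaction run forwards and the trifluoromethyl member's run backwards.

The trifluoromethyl member's reaction energy shifts by +2.7 kcal/mol between the gas phase and the conductor-like model of acetonitrile; the difluoromethyl member's shifts by +3.8 kcal/mol; the difference reads -2.9 kcal/mol in the gas phase and -1.8 kcal/mol in the conductor-like model of acetonitrile and so changes by 1.1 kcal/mol.

For this class the count runs over 67 pairs, which draw on 56 reactions: a reaction energy shifts by 2.6 kcal/mol in the median, a difference by 1.8 kcal/mol (sizes only); eight in ten differences change by 2.4 kcal/mol at most; 51 pairs can be ranked in the gas phase, and in the conductor-like model of acetonitrile the ranking is unchanged in 48, reversed in 1 and lost, as too close, in 2; this pair is part of that count.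

On a further pair from this class, the difference in the gas phase is kept as the estimate in the conductor-like model of acetonitrile, with 2.4 kcal/mol either way covering eight cases out of ten; of the 51 ranked pairs the ranking survives in 48; one reaction energy alone shifts by 2.6 kcal/mol in the median, more than the 1.8 kcal/mol of a difference but short of double; the 2.4 kcal/mol reflects how the differences scatter, not how accurate the continuum model is.

Held against that rule, this pair's difference changes by 1.1 kcal/mol, within the rule's 2.4 kcal/mol; in the gas phase as in the conductor-like model of acetonitrile, the lower reaction energy belongs to the difluoromethyl member.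

How often such an estimate holds was counted on some computed cases of the class; for further cases it may hold less often.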